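`[F:8][C:3][F:7].COC(OC)[C:9]#[C:2]c1ccccc1`

A phenyl ring sits on the alkyne carbon C2, a dimethoxymethyl group sits on the alkyne carbon C9, and two fluorine atoms sit on the carbene carbon C3, in the reaction drawn with its labels: `[F:8][C:3][F:7].COC(OC)[C:9]#[C:2]c1ccccc1>>COC(OC)[C:9]1=[C:2](c2ccccc2)[C@@:3]1([F:8])[F:7]`. The step drawn here, read from left to right, is an addition of a singlet carbene to an alkyne (a cyclopropene forms). The left side holds two separate molecules. One is difluorocarbene, `[F:8][C:3][F:7]`, a neutral species in which C3 has two bonds, to F7 and F8, and carries no hydrogen. The other is `COC([C:9]#[C:2]c1ccccc1)OC`, an open-chain alkyne. Its dimethoxymethyl group consists of one carbon that bears a hydrogen and two methoxy groups, each linked through its oxygen; this carbon is attached directly to C9, and the phenyl ring is attached directly to C2 through one of its ring carbons. The right side holds one molecule, `COC(OC)[C:9]1=[C:2](c2ccccc2)[C:3]1([F:8])[F:7]`, which contains every atom of the two molecules on the left. This product contains a three-membered ring of carbon atoms. The ring atoms are C2, C3 and C9. Two bonds form, C3-C9 and C3-C2, each a new single bond from the carbene carbon to an alkyne carbon. No drawn bond breaks. C9-C2 is triple on the left and double on the right, where it is the double bond of the ring. C3 has four bonds on the right, two of them the new ones. Neither C2 nor C9 bears a hydrogen on either side.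

The two levels differ in how the energy is computed, not in the structures: the geometries are those of B3LYP-D3(BJ)/def2-SVP; the energies are electronic, in the gas phase; a reaction energy is the difference between the separate, relaxed molecules of the two sides. At M06-2X/def2-TZVP this step's reaction energy is -56.9 kcal/mol; at ωB97M-V/def2-TZVP it is -54.2 kcal/mol; the shift is +2.7 kcal/mol. In this class, with 239 steps counted, the same change of level shifts the reaction energy by +2.7 kcal/mol in the median, by +1.9 kcal/mol to +3.4 kcal/mol in eight of ten; among those counted, this step lies inside that span. On a further step of the class, the class's rule gives that step's reaction energy at ωB97M-V/def2-TZVP as the one at M06-2X/def2-TZVP plus 2.7 kcal/mol, with a margin of 0.8 kcal/mol, as far as that span reaches from the median; that margin is on the change of level alone. Worked on this step, -56.9 kcal/mol plus 2.7 kcal/mol makes -54.2 kcal/mol: the value at ωB97M-V/def2-TZVP, to the tenth.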